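Student: Which bonds change in this step, and how high is its barrier?

Tutor: Let us start from the drawing, `C[N:2]1[C:3](=[O:4])[C:1](=O)[C:6](Cl)=[C:5]1c1ccncc1>>C/[N:2]=[C:5](\c1ccncc1)[C:6](Cl)=[C:1]=O.[C-:3]#[O+:4]`. As drawn, from left to right, this step is a loss of carbon monoxide from a pyrrole-2,3-dione to an imidoylketene. The reactant is a ring of five atoms, running N2, C3, C1, C6, C5 and back to N2. N2 carries a methyl group and is bonded to the carbonyl carbon C3, whose oxygen is O4. C3 is also bonded to C1, a second carbonyl carbon, and the two carbonyl groups are neighbours in the ring. C1 is bonded to C6, which carries chlorine. C6 is double-bonded to C5, and C5 carries a pyridine ring, attached through the carbon opposite the pyridine nitrogen. C5 is also bonded to N2.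

Two bonds break, N2-C3 and C3-C1, and both of them are bonds of C3. C3 departs with O4 as carbon monoxide, a separate molecule of two atoms, and C3-O4, double in the ring, is triple in that molecule. What remains is an open chain. N2-C5 rises to a double bond, the imine unit of the product, with the methyl group on N2 and the pyridine ring on C5. C6-C5 drops to a single bond. C1-C6 rises to a double bond, and C1 now bears two double bonds, one to C6 and one to its oxygen: this is the ketene unit, with chlorine on C6.

Measured from the reactant at its lowest located minimum, the two barriers share one level, B3LYP-D3(BJ)/def2-SVP, which also gave geometries and harmonic frequencies; the gas counts as ideal, 1 atm, 298.15 K; in this class one molecule passes through the saddle point. Three terms lead from the electronic barrier to the free energy of activation: zero-point energy, thermal enthalpy, and minus the temperature times the entropy, each as a change. The electronic barrier of this step, 49.9 kcal/mol, becomes 44.5 kcal/mol in free energy: the correction amounts to -5.4 kcal/mol. Four in five of 220 counted steps of the class show a correction from -5.5 kcal/mol to -4.2 kcal/mol, median -4.9 kcal/mol; this step's correction lies inside that range. A margin of 0.7 kcal/mol around the electronic barrier less 4.9 kcal/mol took in at least four in five of these steps: keep it for a further step. Here: 45.0 kcal/mol with the median correction, 44.5 kcal/mol by the calculation: 0.5 kcal/mol apart, inside the margin.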